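Which new carbon-carbon bond is the shorter at the transition state of this step? Here is the step as drawn: `c1cnc(cc1)/[CH:2]=[CH:4]/C(c1ccc(NC(c2ccco2)=O)cc1)=O.[CH:1]1=[CH:8][CH:6]=[CH:5]C1>>o1cccc1C(Nc1ccc(cc1)C(=O)[C@@H:4]1[C@@H:2](c2ccccn2)[C@H:5]2C[C@@H:1]1[CH:8]=[CH:6]2)=O`. The reaction is a Diels-Alder reaction.

Read the structures with me. You find C4 and C2 as the alkene carbons of the substrate. C4 bears the ketone carbonyl and C2 bears the pyridine ring. In the cyclopentadiene, C5 and C1 are the outer carbons of the diene unit, and the ring's methylene group links them. In the product you see new bonds at C2-C5 and C4-C1. C4-C2 turns into a single bond, C5-C6 and C8-C1 drop to single bonds too, and C6-C8 becomes a double bond. With different groups on C4 and C2, do the new bonds match in length at the transition state? The source of both energies and geometries is OrbMol v2, which is a neural network potential. The potential approximates ωB97M-V with def2-TZVPD. Geometries and energies both carry a correction from a small network trained on similar steps at the potential's target DFT level.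

They differ: C2-C5 in the transition state, 2.12 Å, is shorter than C4-C1, 2.28 Å. For comparison, the calculation shows a C2-C5 distance of 1.57 Å at the product end and C4-C1 measuring 1.57 Å at the product end.

What about bond orders? Note first that the charges and the Wiberg bond orders stem from GFN2-xTB. The new bonds show a C2-C5 bond order of 0.36 at the saddle point and a C4-C1 bond order of 0.28. The alkene of the substrate carries a C4-C2 bond order of 1.40. And the cyclopentadiene? Its carbons carry a C5-C6 bond order of 1.43, a C6-C8 bond order of 1.41 and a C8-C1 bond order of 1.47.

Which partner gives charge, and which takes it? The cyclopentadiene has given up electron density at the transition state, and the substrate has taken up electron density at the transition state.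

Now, how high is the climb? For the energies, the measure is gas-phase electronic energy, from the complex of both partners. This step has an activation barrier of 17.0 kcal/mol. And the product side? You are looking at a -21.3 kcal/mol reaction energy, between the two end minima. The start is one located arrangement of the partners, in one conformer, which need not be the lowest. The carbonyl group on the alkene lies under the diene (endo), and the other approach is not told here.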